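Two substituents stand beside the reacting atoms of `COC[C@H]1[C@H](C(=O)OC)[C@H:9]2[CH:8]=[CH:5][C@@H:3]1[C:6](=O)[O:2]2>>O=[C:6]=[O:2].COC[C@H]1[C@H](C(=O)OC)[CH:9]=[CH:8][CH:5]=[CH:3]1`: a methoxymethyl group on the ring carbon bonded to C3, and a methyl ester group on the ring carbon bonded to C9.

As drawn, from left to right, this step is a retro-Diels-Alder loss of carbon dioxide from the bicyclic adduct of a 2-pyrone and an alkene.

The reactant, `COC[C@H]1[C@H](C(=O)OC)[C@H:9]2[CH:8]=[CH:5][C@@H:3]1[C:6](=O)[O:2]2`, is a neutral bridged molecule with four stereocentres and no formal charge on any atom. Its six-membered carbocycle holds C3, C5, C8 and C9 in that sequence, and the two substituted carbons close the ring from C9 back to C3. C3 and C9 are the bridgeheads, and each carries one hydrogen. Three bridges of two atoms join them. One bridge is C5 and C8, joined by a double bond, each with one hydrogen and no substituent. The second is the pair of substituted carbons. The third is C6 and O2: C3 is bonded to the carbonyl carbon C6, C6 to the ring oxygen O2, and O2 to C9, so this bridge is a cyclic ester. Neither substituent is bonded to a labelled atom, and neither substituted carbon stands in the list of bonds that change.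

No bond forms as drawn. Two bonds break, C3-C6 and C9-O2, and these are the two links that tie the ester bridge to the bridgeheads. C3-C5 rises to a double bond, C8-C9 rises to a double bond, C5-C8 drops to a single bond, and O2-C6 rises to a double bond.

One molecule gives two. The bridge departs as carbon dioxide, with C6 now doubly bonded to each of its two oxygens. In `COC[C@@H]1[CH:3]=[CH:5][CH:8]=[CH:9][C@H]1C(=O)OC` the carbocycle is new as a conjugated diene, and C3 and C9 each bear one hydrogen and are no longer stereocentres.

Counted from the reactant at its lowest located minimum; in this class one molecule passes through the saddle point; all at B3LYP-D3(BJ)/def2-SVP, geometries and harmonic frequencies too, as an ideal gas at 298.15 K and 1 atm. From electronic to Gibbs free energy a barrier adds three changes: zero-point energy, thermal enthalpy, and entropy times minus the temperature. In electronic energy 30.8 kcal/mol, in free energy 27.1 kcal/mol: this reaction's correction comes to -3.7 kcal/mol. One molecule keeps its translation and nearly all its rotation: the entropy term alone comes to -1.2 kcal/mol. 59 reactions of the class are counted: their median correction is -3.1 kcal/mol, and four of five run from -3.6 kcal/mol to -2.7 kcal/mol; here it lies under that range. What to try on a further reaction of the class: take off 3.1 kcal/mol, allow a margin of 0.5 kcal/mol; at least four cases in five stayed inside that. Here: 30.8 kcal/mol less 3.1 kcal/mol leaves 27.7 kcal/mol, against 27.1 kcal/mol computed: 0.6 kcal/mol apart, outside the margin.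

How often such an estimate holds was counted on some computed cases of the class; for further cases it may hold less often.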